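In the step `O=[CH:7][CH3:8].CC(C)(N)[CH:3]=[CH2:9]>>O=[C:7]=[CH2:8].CC(C)(N)[CH2:3][CH3:9]`, which bonds change between which atoms, how high is the barrier in each of two kinds of calculation, and what does that allow for a next step of the same class?

Acetaldehyde, `[CH3:8][CH:7]=O`, has a carbonyl carbon C7 that bears the oxygen and the aldehyde hydrogen H7, and next to it the methyl carbon C8, which bears H8 and two further hydrogens. The other molecule, `[CH2:9]=[CH:3]C(C)(C)N`, is a primary amine with a terminal vinyl group: C9 is a methylene end with two hydrogens, and C3 bears one hydrogen and is joined to a quaternary carbon that carries two methyl groups and the amino group. Its class: steps of two public data sets, computed anew, in which bonds between the same elements form, break and change their order in the same pattern.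

Acetaldehyde gives up two hydrogens from neighbouring carbons, and the alkene takes one on each of its two carbons. C7-H7 breaks and C3-H7 forms, so H7 passes from the carbonyl carbon to the inner alkene carbon. C8-H8 breaks and C9-H8 forms, so H8 passes from the methyl carbon to the methylene end. C8-C7 rises to a double bond, and C3-C9 drops to a single bond. At the saddle point the reacting atoms C3, H7, C7, C8, H8 and C9 form a ring of six atoms. New in the products are the carbon-carbon double bond of ketene, `[CH2:8]=[C:7]=O`, in which C7 now bears only the oxygen besides C8, and the saturated chain of `[CH3:9][CH2:3]C(C)(C)N`, in which C3 is a methylene group bearing the former H7 and C9 is a methyl group bearing the former H8.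

Counted from the separated molecules: electronic energies, gas phase, geometries from B3LYP-D3(BJ)/def2-SVP throughout. 59.7 kcal/mol at M06-2X/def2-TZVP, 60.1 kcal/mol at ωB97M-V/def2-TZVP: this step's barrier moves by +0.4 kcal/mol between the two. In its class, 71 steps computed alike, the same change comes to +0.4 kcal/mol in the median and to between -0.2 kcal/mol and +1.1 kcal/mol in eight of ten: this step lies inside that span. A small median move, +0.4 kcal/mol: what counts on a next step of this class computed alike is the allowance, 0.7 kcal/mol around the barrier at M06-2X/def2-TZVP with the median added: it held in eight of ten or more of these steps. On this step itself 59.7 kcal/mol with the median added gives 60.1 kcal/mol, 0.0 kcal/mol from the 60.1 kcal/mol at ωB97M-V/def2-TZVP: within that allowance; without the median added the miss is 0.4 kcal/mol; this step is one of the 71 steps counted.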